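`C[C@@H:7]1[C:2](c2ccoc2)=[CH:9][CH2:4][S:5]1(=O)=O`

A methyl group sits on C7 and a furan ring on C2, two neighbouring ring carbons of the reactant, while S5 carries two oxygens and bridges C7 and C4. The step is drawn as `C[C@@H:7]1[C:2](c2ccoc2)=[CH:9][CH2:4][S:5]1(=O)=O>>C/[CH:7]=[C:2](/c1ccoc1)[CH:9]=[CH2:4].O=[S:5]=O`.

The step drawn here, read from left to right, is a cheletropic loss of sulfur dioxide from a 3-sulfolene to a diene.

What are the molecules on the two sides? The reactant `C[C@@H]1C(c2ccoc2)=CCS1(=O)=O` is one molecule. Its five-membered ring holds four carbons and one sulfur, with one double bond between ring carbons. The product side holds two separate molecules: the open-chain diene `C=C/C(=C\C)c1ccoc1`, which bears the furan ring, and sulfur dioxide `O=S=O`.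

Which bonds are gone? C7-S5 breaks and C4-S5 breaks, so S5 departs with both of its oxygens and the ring is open.

Which bonds are new? The drawing joins no pair of atoms that stood apart in the reactant. Among the carbons, C7-C2 rises to a double bond, C9-C4 rises to a double bond, and C2-C9 drops to a single bond.

What becomes of the two carbons that lose sulfur? C7 is a stereocentre in the reactant with one hydrogen beside its methyl group; in the diene it is an alkene carbon, and its methyl group is drawn trans to the furan ring across C7-C2. C4 is a ring methylene in the reactant and the terminal methylene of the diene.

In this class one molecule becomes two; for both reaction energies the reactant side's energy is taken off the product side's: a difference between the separate, relaxed molecules of the two sides; geometries, harmonic frequencies and energies are all computed at B3LYP-D3(BJ)/def2-SVP in the gas phase; free energies are for ideal gases at 298.15 K, each species at 1 atm. The electronic reaction energy of this step, 12.8 kcal/mol, becomes -4.2 kcal/mol in free energy: the correction amounts to -17.0 kcal/mol. One molecule ends as two, so vibration has turned into free motion: the entropy term alone comes to -14.5 kcal/mol; beside the entropy term stands -2.5 kcal/mol of zero-point energy and thermal enthalpy. Over all 8,144 computed steps in which one molecule becomes two, whatever their class, none larger than 24 non-hydrogen atoms, the corrections have their median at -15.1 kcal/mol; -17.1 kcal/mol to -13.3 kcal/mol holds four in five; so a step of no known class is estimated by its electronic reaction energy less 15.1 kcal/mol, with 2.0 kcal/mol as the margin. The margin is too narrow for some kinds of splitting, though, which take off about 18 kcal/mol. In this one class 493 steps are counted: median correction -16.5 kcal/mol, four fifths of them between -17.4 kcal/mol and -15.9 kcal/mol; this step lies inside that range. On a further step of the class the estimate of the reaction energy in free energy is its electronic reaction energy less 16.5 kcal/mol, give or take 0.9 kcal/mol, as far as that range reaches from the median; it is the correction's spread that the margin measures: how accurate the reaction energy is at this level is another matter. For this step the count of molecules alone leads to -2.3 kcal/mol, the calculation to -4.2 kcal/mol: a gap of 1.9 kcal/mol, inside the count's margin of 2.0 kcal/mol. The class's rule, worked likewise: 12.8 kcal/mol less 16.5 kcal/mol gives -3.7 kcal/mol, 0.5 kcal/mol from the computed -4.2 kcal/mol, inside the class's margin of 0.9 kcal/mol; of the two the class's rule lands nearer. B3LYP-D3(BJ)/def2-SVP puts this step's electronic reaction energy too low: on the same geometries ωB97M-V/def2-TZVP gives +20.6 kcal/mol. In free energy that makes +3.6 kcal/mol, which is uphill, not downhill.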